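Start with what sits on the reacting atoms. In `CC[S-:2]` the sulfur S2 carries the negative charge and an ethyl group. In `CC(C)[S@+:5](C)[CH3:8]` the positively charged sulfur S5 carries an isopropyl group and two methyl groups, and C8 is one of those methyl carbons. S2-C8 forms and C8-S5 breaks in the same step, which turns two ions into two neutral sulfides, `CCSC` and `CSC(C)C`.

From the structures alone, the forecaster reasoned that a polar medium would screen the attraction between anion and cation, so that a real barrier should remain. It thought the thiolate a soft nucleophile suited to a methyl carbon, and it judged the departing sulfide a good leaving group. The forecaster argued that the isopropyl group, one bond away from C8, would stabilise the cation slightly and should push the barrier up a touch. For the reaction energy, the forecaster expected an intrinsically strong release of energy. It reasoned that the medium would stabilise the two ions over the two neutral products and should take back a good part of that release.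

Now the energies, with the convention up front: unless something else is named, an energy here is an electronic energy at ωB97M-V/def2-TZVP on geometries from B3LYP-D3(BJ)/ma-def2-SVP (with p functions on hydrogen) in a conductor-like polarizable continuum model of acetonitrile, and a barrier is counted from the separated molecules; the geometries were optimised in that medium too. For the methyl transfer the calculation finds a 13.2 kcal/mol barrier in electronic energy above the separated molecules at ωB97M-V/def2-TZVP//B3LYP-D3(BJ)/ma-def2-SVP (with p functions on hydrogen) in a conductor-like polarizable continuum model of acetonitrile. The blind forecast of 21.0 kcal/mol for the barrier in electronic energy above the separated molecules at ωB97M-V/def2-TZVP//B3LYP-D3(BJ)/ma-def2-SVP (with p functions on hydrogen) in a conductor-like polarizable continuum model of acetonitrile lies 7.8 kcal/mol over the calculated value. Across the whole step there is a reaction energy of -31.0 kcal/mol in electronic energy between the separate, relaxed molecules of the two sides at ωB97M-V/def2-TZVP//B3LYP-D3(BJ)/ma-def2-SVP (with p functions on hydrogen) in a conductor-like polarizable continuum model of acetonitrile. On that second quantity, the blind forecast of -16.0 kcal/mol for the reaction energy in electronic energy between the separate, relaxed molecules of the two sides at ωB97M-V/def2-TZVP//B3LYP-D3(BJ)/ma-def2-SVP (with p functions on hydrogen) in a conductor-like polarizable continuum model of acetonitrile lies 15.0 kcal/mol over the calculated value.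

That barrier is one of several correct ways to quote the same saddle point. Take the kind of energy next. Going from electronic energy to electronic energy with zero-point energy at B3LYP-D3(BJ)/ma-def2-SVP (with p functions on hydrogen) in a conductor-like polarizable continuum model of acetonitrile moves the barrier, counted from the separated molecules, by 0.7 kcal/mol, which counts as about the same. Going from electronic energy to enthalpy at B3LYP-D3(BJ)/ma-def2-SVP (with p functions on hydrogen) in a conductor-like polarizable continuum model of acetonitrile moves the barrier, counted from the separated molecules, by 0.1 kcal/mol, which counts as about the same. Free energy is another matter: going from electronic energy to free energy (harmonic, 1 atm) at B3LYP-D3(BJ)/ma-def2-SVP (with p functions on hydrogen) in a conductor-like polarizable continuum model of acetonitrile raises the barrier, counted from the separated molecules, by 8.8 kcal/mol. The low modes can also be handled after Grimme, where the entropy of each vibration lies between that of a harmonic oscillator and that of a free rotor, moving toward the rotor as the vibration gets softer, while zero-point energy and enthalpy stay harmonic. With this treatment, going from electronic energy to free energy (low modes after Grimme, 1 atm) at B3LYP-D3(BJ)/ma-def2-SVP (with p functions on hydrogen) in a conductor-like polarizable continuum model of acetonitrile raises the barrier, counted from the separated molecules, by 10.5 kcal/mol. Changing the standard state of the harmonic value leaves a 20.1 kcal/mol barrier in free energy (harmonic, 1 M) above the separated molecules at ωB97M-V/def2-TZVP//B3LYP-D3(BJ)/ma-def2-SVP (with p functions on hydrogen) in a conductor-like polarizable continuum model of acetonitrile.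

The other choice is where the count starts. The two ions can first form a complex, and from there the same saddle point shows a 20.7 kcal/mol barrier in electronic energy above the complex of the two partners at ωB97M-V/def2-TZVP//B3LYP-D3(BJ)/ma-def2-SVP (with p functions on hydrogen) in a conductor-like polarizable continuum model of acetonitrile.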